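I start with what the forecaster could see. It had the two drawn molecules, the product, the list of bonds that change, the method and the medium. It had no energy, no length, no bond order.

Let me lay out the same material. The whole reaction is `N#C/[CH:4]=[CH:6]/[CH:3]=[CH2:9].COC(=O)[CH:5]=[CH2:8]>>COC(=O)[C@@H:5]1[CH2:9][CH:3]=[CH:6][C@@H:4](C#N)[CH2:8]1`. To name the molecules: partner A is `[CH2:9]=[CH:3]/[CH:6]=[CH:4]/C#N`, which bears C3, C4, C6 and C9, and partner B is `[CH2:8]=[CH:5]C(=O)OC`, which bears C5 and C8. Partner A carries a chain of four carbons, C9, C3, C6 and C4, with a cyano group on C4. Partner B has the ester group on C5, and C8 is a plain methylene end. Two bonds form. C9-C5 forms. C4-C8 forms. That closes a ring. The drawn double bonds move too. C9-C3 drops to a single bond. C6-C4 drops to a single bond. C5-C8 drops to a single bond. C3-C6 rises to a double bond. In the product the ring has six members, with the cyano group and the ester group on ring carbons that have one methylene between them. The approach is the exo one, with the ester carbonyl group s-cis to the C5-C8 double bond.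

Now the forecaster's line of thought, kept brief. The forecaster reasoned that the cyano group pulls density out of the four-carbon chain and that the ester group does the same to the alkene. It thought that neither molecule would therefore be a good donor to the other. The forecaster argued that the frontier gap would stay wide, so the barrier should lie above that of a plain pair. It also expected a penalty for bringing two free gas-phase molecules into one. From these points it guessed its free-energy barrier.

On the lengths, the forecaster thought that the unsubstituted alkene end would be the readier one to bond. It reasoned that bonding there would leave developing radical character next to the ester group, where that group could spread it. The bond at C8 was therefore expected to be the shorter of the two. The bond at the ester-bearing carbon was expected to be the longer one. The forecaster judged that both contacts would still be long at the saddle point, so the transition state should come early on the way to the ring.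

Now I go to the calculation, one thing at a time. I begin with geometry. At the saddle point the reacting atoms form a ring of six atoms. There is a single imaginary frequency of 480i cm-1. The optimised structure has C9-C5 at 2.31 Å at the transition state. For this contact, the forecast of 2.45 Å for C9-C5 is 0.14 Å longer than the calculated value and counts as a hit. Next I look across the ring and find C4-C8 at 2.19 Å. The forecast of 2.18 Å for C4-C8 is 0.01 Å shorter than the calculated value and counts as a hit. Setting the two side by side, C4-C8 at the transition state, 2.19 Å, is shorter than C9-C5, 2.31 Å.

How do the two contacts share the motion over the top? In the computed mode, C9-C5 makes up 49% of the stretching of the two forming bonds in the imaginary mode.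

How far have the bonds come? A convention is needed here: the bond orders are of Wiberg's kind, in the IAO basis and the charges are IAO charges, at B3LYP-D3(BJ)/def2-SVP. Then C9-C5 stands at 33% of its change in bond order at the transition state, and C4-C8 stands at 38% of its change in bond order. I also note that on average the two forming bonds stand at 35% of their change in bond order. As to where the saddle point lies on the path, the blind forecast that the transition state would be early holds: the saddle point is early.

Now the energies. The convention comes in here: barriers are counted from the separated molecules; unless something else is named they are given in free energy (low modes after Grimme, 1 atm), in the gas phase, at ωB97M-V/def2-TZVP//B3LYP-D3(BJ)/def2-SVP. I take the two molecules apart at the saddle-point geometry and ask what each pays. The answer is that the 19.2 kcal/mol of electronic energy to distort partner A, the 8.7 kcal/mol of electronic energy to distort partner B and the electronic interaction energy of -16.0 kcal/mol between them add up to the barrier of 11.9 kcal/mol in electronic energy above the separated molecules at B3LYP-D3(BJ)/def2-SVP in the gas phase. The cost is split unevenly: the electronic distortion energy of partner A at B3LYP-D3(BJ)/def2-SVP in the gas phase, 19.2 kcal/mol, is larger than that of partner B, 8.7 kcal/mol.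

The orbitals are the next stop. Between the two molecules, the gap from the HOMO of partner B to the LUMO of partner A at B3LYP-D3(BJ)/def2-SVP, 5.3 eV, is smaller than the gap from the HOMO of partner A to the LUMO of partner B at B3LYP-D3(BJ)/def2-SVP, 5.7 eV.

What does the ring closure give back overall? The calculation finds a -24.9 kcal/mol reaction energy in free energy (low modes after Grimme, 1 atm) between the separate, relaxed molecules of the two sides at ωB97M-V/def2-TZVP//B3LYP-D3(BJ)/def2-SVP in the gas phase.

The height of the climb remains. It comes out as a barrier of 33.3 kcal/mol in free energy (low modes after Grimme, 1 atm) above the separated molecules at ωB97M-V/def2-TZVP//B3LYP-D3(BJ)/def2-SVP in the gas phase. Against that number, the blind forecast of 30.0 kcal/mol for the barrier in free energy (low modes after Grimme, 1 atm) above the separated molecules at ωB97M-V/def2-TZVP//B3LYP-D3(BJ)/def2-SVP in the gas phase lies 3.3 kcal/mol under the calculated value.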